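In `CS[C:5]1=[CH:8][C@@:3]2(C(F)(F)F)[CH:9]=[CH:4][C@@H:7]1[C:2](=O)[O:1]2`, bridgehead C3 bears the trifluoromethyl group and the ring oxygen O1, and bridgehead C7 bears a hydrogen and the carbonyl carbon C2. The methylthio group stands on C5, a direct neighbour of C7. C5 is doubly bonded to C8, which carries a hydrogen and is a direct neighbour of C3. On the other side, C7 is bonded to C4 and C3 to C9, and C4 and C9 are joined by a second carbon-carbon double bond, each of them carrying a hydrogen. C2 carries a carbonyl oxygen and is singly bonded to O1, and the bridge from C7 through C2 and O1 to C3 is a cyclic ester. Three bridges of two atoms each link C3 and C7: C8 and C5, C9 and C4, O1 and C2. As drawn, the step runs `CS[C:5]1=[CH:8][C@@:3]2(C(F)(F)F)[CH:9]=[CH:4][C@@H:7]1[C:2](=O)[O:1]2>>O=[C:2]=[O:1].CS[c:5]1[cH:7][cH:4][cH:9][c:3](C(F)(F)F)[cH:8]1`. As drawn, from left to right, this step is a retro-Diels-Alder loss of carbon dioxide from the bicyclic adduct of a 2-pyrone and an alkyne.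

Two bonds break, C7-C2 and C3-O1, and no new bond is drawn. C3-O1 joins the ring oxygen to the carbon bearing the trifluoromethyl group. C7-C2 joins the carbonyl carbon to the carbon bearing a hydrogen, next to the carbon with the methylthio group. These two breaks cut the ester bridge away at both bridgeheads. C2 and O1 leave with the carbonyl oxygen as `O=[C:2]=[O:1]`, in which O1-C2 rises to a double bond. The six carbons C5, C8, C3, C9, C4 and C7 stay in one six-membered ring, and that ring is the benzene ring of `CS[c:5]1[cH:7][cH:4][cH:9][c:3](C(F)(F)F)[cH:8]1`. In the reactant, C5-C8 and C4-C9 are the double bonds of this ring, and C7-C4, C7-C5, C9-C3 and C3-C8 are single bonds; these four gain double-bond character in the benzene ring. The trifluoromethyl group stays on C3 and the methylthio group on C5. C8 lies between these two carbons, so the two groups stand meta to each other in the product. C7 keeps its hydrogen.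

How far a bond has come means the share that it has made of its change in Wiberg bond order between the path's two ends; energies are electronic, at B3LYP-D3(BJ)/def2-SVP, in the gas phase, counted from the minimum at the reactant end of the path. The barrier comes to 14.4 kcal/mol, the reaction energy to -52.8 kcal/mol. The saddle point in numbers: C7-C2 1.72 Å (bond order 0.68) and C3-O1 1.94 Å (bond order 0.42). At the saddle point the two breaking bonds have come 39% of their way on the mean; its class, 372 steps computed alike, has a median of 39%, with eight of ten from 36% to 41%: this step lies inside that span. Cut in two at their median reaction energy, -53.4 kcal/mol, these steps stand so: the more downhill half has its saddle points at a median of 39%, the other half at 39%: within a point of each other: in this class the two halves do not part; this step is of the less downhill half. Three classes computed alike, in the order of their median reaction energies, each with that median and with the median of how far the bonds have come at its saddle points: this step's class, 372 steps: -53.4 kcal/mol, 39%; a transfer of two hydrogens from formic acid to an imine, drawn as one step, 109 steps: -19.2 kcal/mol, 49%; a [2+2] cycloreversion of a beta-lactam to an alkene and an isocyanate, 36 steps: +13.8 kcal/mol, 66%. Over the steps of this step's class the bond in C7-C2's place is the further along at the saddle point in 0 of every 100, the one in C3-O1's place in 83; in 17 the two are level or no call can be made; in this step C3-O1 is the further along. Within 3 points of the median of this step's class: there lie eight of ten or more of its steps, and so much a next step of the class has to allow for.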